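`C[C:9]1(C)[O:5][CH:3]=[C:7]1c1ccco1>>C[C:9](C)=[C:7](c1ccco1)[CH:3]=[O:5]`

`COC(=O)c1ccc([C:7]2=[CH:3][O:5][C:9]2(C)C)cc1>>COC(=O)c1ccc([C:7]([CH:3]=[O:5])=[C:9](C)C)cc1`

The two reactions shown share their class: either one, taken from left to right as drawn, is a four-electron ring opening of a 2H-oxete.

The single change between the two reactions is the group on C7: the 2-furyl member has a furan ring there, bonded through the carbon next to the furan oxygen, and the 4-(methoxycarbonyl)phenyl member has a benzene ring with an ester group para to C7. On each left-hand side stands a four-membered ring of one oxygen and three carbons. Its ring atoms are, in order, O5, C3, C7 and C9, with a double bond between C3 and C7, one hydrogen on C3 and two methyl groups on C9. On each right-hand side stands an open-chain aldehyde: C3 bears the hydrogen and the carbonyl oxygen O5, and C7 is doubly bonded to C9, which bears the two methyl groups. The bond changes as drawn are the same for both reactions. O5-C9 breaks, and the ring is gone. O5-C3 rises to a double bond, C7-C9 rises to a double bond, and C3-C7 drops to a single bond. The changed group sits on C7 on both sides, an atom whose bonds change: a ring atom on the left-hand side, and the carbon between C3 and C9 on the right-hand side.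

Lower means more negative or less positive, and a lower member is named only where the two differ by more than 1.0 kcal/mol; the structures of reactants and products were optimised once, at B3LYP-D3(BJ)/def2-SVP, and both levels use them; the four reaction energies are electronic energies, computed for the gas phase; for both members the reaction energy is taken between the reactant and the product, each at its lowest located minimum, right-hand side less left-hand side. At B3LYP/def2-SVP the 2-furyl member shows a reaction energy of -18.9 kcal/mol, the 4-(methoxycarbonyl)phenyl member one of -17.1 kcal/mol: the 2-furyl member is lower in reaction energy by 1.8 kcal/mol. At B3LYP-D3(BJ)/def2-SVP, -19.8 kcal/mol is computed as the reaction energy of the 2-furyl member, -18.2 kcal/mol as that of the 4-(methoxycarbonyl)phenyl member: the 2-furyl member is lower in reaction energy by 1.6 kcal/mol. The 4-(methoxycarbonyl)phenyl member's reaction energy less the 2-furyl member's equals the energy of an exchange on paper, in which the 4-(methoxycarbonyl)phenyl member's reaction runs forwards and the 2-furyl member's backwards. As the level changes, the 2-furyl member's reaction energy shifts by -0.9 kcal/mol, the 4-(methoxycarbonyl)phenyl member's by -1.1 kcal/mol; the difference between the two changes by 0.2 kcal/mol, from +1.8 kcal/mol to +1.6 kcal/mol. For this class the count runs over 368 pairs, which draw on 264 reactions: signs aside, the median is 0.6 kcal/mol for a reaction energy's shift and 0.3 kcal/mol for a difference's change, and 0.6 kcal/mol bounds the change in eight pairs out of ten; ranking is possible at B3LYP/def2-SVP for 310 pairs: at B3LYP-D3(BJ)/def2-SVP the ranking comes out the same in 297, opposite in none, too close to call in 13; this pair was itself counted. For a pair of the class that was not counted, no correction is applied: the difference at B3LYP/def2-SVP is taken over at B3LYP-D3(BJ)/def2-SVP, and eight times out of ten that misses by 0.6 kcal/mol or less; the ranking is kept in 297 of 310 ranked pairs; one reaction energy alone shifts by 0.6 kcal/mol in the median, at least double the 0.3 kcal/mol of a difference; what is measured is the change of level, not the error of either level. Carried over unchanged, this pair's difference would be off by 0.2 kcal/mol, within the 0.6 kcal/mol allowed; and the 2-furyl member keeps the lower reaction energy from B3LYP/def2-SVP to B3LYP-D3(BJ)/def2-SVP.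

How often such an estimate holds was counted on some computed cases of the class; for further cases it may hold less often.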